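The forecaster had before it the two drawn molecules, the bonds that change, the level and the medium. It had no energy, no distance and no bond order from any calculation.

What do the structures say? In the naming used below, partner A is `[CH2:9]=[N+:7]([O-:4])CC(=O)OC`, which bears O4, N7 and C9, and partner B is `[CH2:3]=[CH:6]CC#N`, which bears C3 and C6. On partner A the atoms C9, N7 and O4 stand in a row, with a formal positive charge on N7 and a formal negative charge on O4, and the ester group is separated from N7 by a methylene group. On partner B the double bond C3-C6 is terminal, and the cyano group is separated from C6 by a methylene group. C9-C3 forms and O4-C6 forms, so a ring of five atoms closes in `COC(=O)C[N:7]1[CH2:9][CH2:3][C@H:6](CC#N)[O:4]1`. C9-N7 drops to a single bond, and C3-C6 drops to a single bond.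

How high should the barrier be? The forecaster judged partner A a fairly reactive species, since C9 carries only hydrogen atoms. It thought that the cyano group of partner B would do little to the double bond through the intervening methylene group. It reasoned that the ester group of partner A would likewise only tune its reacting end slightly. From the usual range for gas-phase ring closures of this kind, counted from the complex, the forecaster guessed its barrier.

How long should the two new bonds be at the saddle point? The forecaster expected C9-C3 to be the more advanced, because it mistakenly pictured C9 as the better nucleophilic end meeting the terminal carbon; in a nitrone such as partner A the nucleophilic end is the oxygen. It expected O4-C6 to be the longer of the two, since C6 is the internal carbon. The forecaster assumed that both distances would lie beyond their final values. It also reasoned that replacing pi bonds by two sigma bonds should release much energy, so that the transition state should come early.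

Now the geometry. The optimised saddle point, exo and with the reacting atoms in a ring of five atoms, has a C9-C3 distance of 2.17 Å at the transition state. On this carbon-carbon distance, the forecast of 2.20 Å for C9-C3 was 0.03 Å too long, which counts as a hit. The product end of the path has a C9-C3 distance of 1.54 Å at the product end of the path.

The carbon-oxygen contact comes next. The same structure shows an O4-C6 distance of 2.16 Å at the transition state. The forecast of 2.30 Å for O4-C6 was 0.14 Å too long, which counts as a hit. In the product the calculation finds an O4-C6 distance of 1.44 Å at the product end of the path.

For the energies a convention is needed: the level is ωB97M-V/def2-TZVP//B3LYP-D3(BJ)/def2-SVP in the gas phase and the energies are given in electronic energy, unless something else is named; a barrier is counted from the complex of the two partners. The climb comes out as a barrier of 13.5 kcal/mol in electronic energy above the complex of the two partners at ωB97M-V/def2-TZVP//B3LYP-D3(BJ)/def2-SVP in the gas phase. As to its height, the blind forecast of 14.0 kcal/mol for the barrier in electronic energy above the complex of the two partners at ωB97M-V/def2-TZVP//B3LYP-D3(BJ)/def2-SVP in the gas phase was 0.5 kcal/mol too high, which counts as a hit. Beyond the saddle point lies a -32.6 kcal/mol reaction energy in electronic energy between the minima at the two ends of the path at ωB97M-V/def2-TZVP//B3LYP-D3(BJ)/def2-SVP in the gas phase.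

How far along is the bonding at the saddle point? For this question, charges are IAO charges and bond orders are Wiberg bond orders in the IAO basis, at B3LYP-D3(BJ)/def2-SVP. By that count C9-C3 has made 40% of its change in bond order at the transition state, and O4-C6 has made 33% of its change in bond order. In the same analysis the two forming bonds have made 37% of their change in bond order on average. Regarding the place of the saddle point on the path, the blind forecast that the transition state would be early holds: this is an early transition state.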